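The bonds that have to be made and broken are named by the labels of the reaction `O=C1CCC[CH:7]=[C:10]1Cl.C[C:3](=[O:1])[O:6][OH:2]>>O=C1CCC[C@H:7]2[C@:10]1(Cl)[O:2]2.C[C:3]([OH:1])=[O:6]`. C7-O2 forms and C10-O2 forms, so the oxygen O2 ends up bonded to both carbons of the ring double bond. O2-O6 breaks and O2-H2 breaks, so O2 gives up both of the bonds it holds in the peroxy acid. H2-O1 forms at the carbonyl oxygen of the acid. Three bonds thus form and two break, and three further bonds change their order in the same step: C7-C10 drops to a single bond, O6-C3 rises to a double bond and C3-O1 drops to a single bond.

The structures show where these changes fall. The ketone `O=C1CCC[CH:7]=[C:10]1Cl` is a six-membered ring. C10 carries the chlorine and is joined directly to the carbonyl carbon, while C7 carries a hydrogen and is joined to a ring methylene. The peroxy acid `C[C:3](=[O:1])[O:6][OH:2]` has a methyl group on C3, a double bond from C3 to O1, and a chain running from C3 through O6 to O2, which bears H2. O2 holds two bonds in the acid and two in the product. On the acid side, O1 and O6 exchange roles: O1 is the carbonyl oxygen of the reactant and carries the former H2 in `C[C:3](=[O:6])[OH:1]`, where O6 is the carbonyl oxygen. The methyl group stays on C3. The ketone group and the carbon-chlorine bond remain as drawn, and the carbon ring stays intact. The product `O=C1CCC[C@@H:7]2[O:2][C@:10]12Cl` carries a three-membered ring containing one oxygen, fused to the six-membered ring. In it, C10 bears the chlorine, the carbonyl carbon, C7 and O2, and C7 bears a hydrogen, a ring methylene, C10 and O2.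

Each number in a solvent rests on single points at the gas-phase geometries, in electronic energy at B3LYP-D3(BJ)/def2-SVP, and is set against the gas phase; the barrier is counted from the complex of the two partners; up to 0.5 kcal/mol counts as about the same. The calculation gives the step a barrier of 22.3 kcal/mol in the gas phase. Acetonitrile lowers the barrier by 0.2 kcal/mol in the conductor-like model and raises it by 0.4 kcal/mol in SMD: both count as about the same as in the gas phase. Toluene lowers the barrier by 0.2 kcal/mol in the conductor-like model and raises it by 0.2 kcal/mol in SMD: both count as about the same as in the gas phase. Between the two solvents in the conductor-like model the barrier does not differ to the tenth of a kcal/mol. By charge is meant the IAO charge. The named atoms are, as drawn, the ring carbons C7 and C10, the oxygens O1, O2 and O6, the acid carbon C3 and the hydrogen H2, and at them C7-O2, C10-O2 and H2-O1 form, O2-H2 and O2-O6 break, O6-C3 rises to a double bond, C7-C10 drops to a single bond and C3-O1 drops to a single bond. Signs aside, the named atoms bear 0.11 e more charge at the transition state than at the reactant end of the path. In every 100 of the 2,962 steps computed alike whose named atoms bear over 0.10 e more charge, signs aside, at the transition state, acetonitrile in the conductor-like model lowers the barrier in 71, raises it in 9 and leaves it about the same in 20: this step belongs to the 20 with about the same barrier; in SMD acetonitrile leaves this step's barrier about the same.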